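`Cc1ccc(N=[C:8]=[N:7]C)cc1.C[C:5](=[O:2])[OH:9]>>Cc1ccc(/N=[C:8](/[NH:7]C)[O:2][C:5](C)=[O:9])cc1`

`C[N:7]=[C:8]=Nc1ccc(Cl)cc1.C[C:5](=[O:2])[OH:9]>>C[NH:7]/[C:8](=N/c1ccc(Cl)cc1)[O:2][C:5](C)=[O:9]`

One class holds both reactions shown: taken from left to right as drawn, either one is an addition of a carboxylic acid to a carbodiimide over a ring of six, giving the O-acylisourea.

A methyl group on the phenyl ring of the 4-methylphenyl member stands where a chlorine atom stands in the 4-chlorophenyl member, and that is the single change between the two structures. The left-hand side of each reaction holds two molecules. One is the carbodiimide, with a methyl group on N7 and the substituted phenyl ring on the other nitrogen, and C8 between the two nitrogens. The other is acetic acid, in which C5 carries O2 as its doubly bonded oxygen and O9 as the oxygen that bears H9. The right-hand side of each reaction holds one molecule, the O-acylisourea. In it, N7 bears the former H9 beside its methyl group, and O2 links C8 to C5. Two bonds are new on the right-hand side in both members, N7-H9 and C8-O2, and O9-H9 is gone. N7-C8 drops to a single bond, O2-C5 drops to a single bond, and C5-O9 rises to a double bond. On both sides of each reaction, the changed group sits para to the unlabelled nitrogen, which joins the phenyl ring to C8. It therefore sits on none of the atoms whose bonds change and next to none of them, but further off, on the opposite carbon of the ring.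

The four numbers rest on the structures optimised at B3LYP-D3(BJ)/def2-SVP, on which the harmonic frequencies are computed at the same level; one definition serves both members: right-hand side less left-hand side, taken between the separate, relaxed molecules of the two sides; the four reaction energies are computed at B3LYP-D3(BJ)/def2-SVP for the gas phase; two reaction energies within 1.0 kcal/mol of each other are too close to call; otherwise the more negative one is named as the lower; each free energy is that of ideal gases at 1 atm and 298.15 K; two molecules end as one in both reactions: translation and rotation are given up for vibration, a loss of entropy that the free energy counts and the electronic energy does not.

The 4-methylphenyl member has a reaction energy of -20.7 kcal/mol in electronic energy, the 4-chlorophenyl member one of -21.4 kcal/mol: a difference of 0.7 kcal/mol, too close to call.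

The reaction energies in free energy are -4.9 kcal/mol (the 4-methylphenyl member) and -6.0 kcal/mol (the 4-chlorophenyl member); the two differ by 1.1 kcal/mol, with the 4-chlorophenyl member the lower.

The 4-chlorophenyl member's reaction energy less the 4-methylphenyl member's equals the energy of an exchange on paper, in which the 4-chlorophenyl member's reaction runs forwards and the 4-methylphenyl member's backwards.

The step from electronic energy to free energy changes the reaction energy of the 4-methylphenyl member by +15.8 kcal/mol and that of the 4-chlorophenyl member by +15.4 kcal/mol; that takes the difference from -0.7 kcal/mol to -1.1 kcal/mol: a change of 0.4 kcal/mol.

For this class the count runs over 38 pairs, which draw on 38 reactions: a pair's difference changes by a median of 0.4 kcal/mol, against 15.0 kcal/mol for a reaction energy alone, both as sizes; in eight pairs out of ten the change is 1.0 kcal/mol or less; a lower member is named in electronic energy in 11 pairs; in free energy that member stays lower in 7, gives way in none, and the call is too close in 4; this pair was itself counted for the class.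

If a pair is a new one of this class, the difference in electronic energy serves as the estimate in free energy, to within 1.0 kcal/mol eight times out of ten; the lower member stays the lower in 7 of 11 pairs that can be ranked; a difference changes by 0.4 kcal/mol in the median, a reaction energy on its own shifts by 15.0 kcal/mol: at least twice as much; whether the harmonic treatment is right in itself, these counts do not say.

This pair: a change of 0.4 kcal/mol in the difference, within the 1.0 kcal/mol that covers eight pairs in ten; no ranking can be given in electronic energy; in free energy the 4-chlorophenyl member is the lower.

How often such an estimate holds was counted on some computed cases of the class; for further cases it may hold less often.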